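`CC(C)(C)[C:6]1=[CH:3][CH:4]=[CH:1]C1.N#C[C:9]#[CH:7]`

Note for later, on this step: two new bonds have to be made, C6-C9 and C1-C7, in `CC(C)(C)[C:6]1=[CH:3][CH:4]=[CH:1]C1.N#C[C:9]#[CH:7]>>CC(C)(C)[C@:6]12C[C@H:1]([CH:4]=[CH:3]1)[CH:7]=[C:9]2C#N`.

As drawn, from left to right, this step is a Diels-Alder reaction with an alkyne as the dienophile.

What gets given up is multiple-bond character. C6-C3 drops to a single bond, and so does C4-C1, while C3-C4 rises to a double bond. C9-C7 drops from the triple bond of the alkyne to a double bond. Reading the drawing: C6 carries the tert-butyl group and C9 carries the cyano group, so the two substituted carbons become neighbours in the product. The ring methylene stays bonded to C6 and C1 and ends up as the bridge of the bicycle. At the saddle point the reacting atoms form a ring of six atoms.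

The saddle point and the minima on both sides were optimised at B3LYP-D3(BJ)/def2-SVP in gas phase, and every other level here is a single point on those geometries. Open questions for this one saddle point: how high is the barrier at the geometry's own level? What does each other level do to that number? And what is the reaction energy at each level?

Convention for everything below: the level is B3LYP-D3(BJ)/def2-SVP in the gas phase, the energies are given in electronic energy and a barrier is counted from the separated molecules, unless something else is named.

Shifts come ahead of the barriers, one functional after another. Starting with the first of them: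

Set against B3LYP-D3(BJ)/def2-SVP, B3LYP/def2-SVP//B3LYP-D3(BJ)/def2-SVP raises the barrier, counted from the separated molecules, by 9.0 kcal/mol; both barriers are in electronic energy in the gas phase.

On to the next one: set against B3LYP-D3(BJ)/def2-SVP, PBE0-D3(BJ)/def2-SVP//B3LYP-D3(BJ)/def2-SVP lowers the barrier, counted from the separated molecules, by 2.1 kcal/mol; both barriers are in electronic energy in the gas phase.

The remaining three levels share one functional and differ in basis set, so I take them one basis set after another. Opening that group, set against B3LYP-D3(BJ)/def2-SVP, ωB97X-D/def2-SVP//B3LYP-D3(BJ)/def2-SVP raises the barrier, counted from the separated molecules, by 4.4 kcal/mol; both barriers are in electronic energy in the gas phase. Next in the group, set against B3LYP-D3(BJ)/def2-SVP, ωB97X-D/def2-TZVP//B3LYP-D3(BJ)/def2-SVP raises the barrier, counted from the separated molecules, by 7.2 kcal/mol; both barriers are in electronic energy in the gas phase. Closing the group, set against B3LYP-D3(BJ)/def2-SVP, ωB97X-D/6-311+G(d,p)//B3LYP-D3(BJ)/def2-SVP raises the barrier, counted from the separated molecules, by 6.0 kcal/mol; both barriers are in electronic energy in the gas phase.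

Now the barriers themselves, in that same order, with the geometry's own level at the head of the list. The calculation gives an 8.3 kcal/mol barrier in electronic energy above the separated molecules at B3LYP-D3(BJ)/def2-SVP in the gas phase. Next comes a 17.3 kcal/mol barrier in electronic energy above the separated molecules at B3LYP/def2-SVP//B3LYP-D3(BJ)/def2-SVP in the gas phase. Third on the list stands a 6.2 kcal/mol barrier in electronic energy above the separated molecules at PBE0-D3(BJ)/def2-SVP//B3LYP-D3(BJ)/def2-SVP in the gas phase. The group with the shared functional opens with a 12.7 kcal/mol barrier in electronic energy above the separated molecules at ωB97X-D/def2-SVP//B3LYP-D3(BJ)/def2-SVP in the gas phase. Its second entry is a 15.5 kcal/mol barrier in electronic energy above the separated molecules at ωB97X-D/def2-TZVP//B3LYP-D3(BJ)/def2-SVP in the gas phase. Its third entry is a 14.3 kcal/mol barrier in electronic energy above the separated molecules at ωB97X-D/6-311+G(d,p)//B3LYP-D3(BJ)/def2-SVP in the gas phase.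

Now the reaction energies, for the two sides of the step, taken in the same order. The geometry's own level has a reaction energy of -37.9 kcal/mol in electronic energy between the separate, relaxed molecules of the two sides at B3LYP-D3(BJ)/def2-SVP in the gas phase. Next on the list stands a reaction energy of -27.8 kcal/mol in electronic energy between the separate, relaxed molecules of the two sides at B3LYP/def2-SVP//B3LYP-D3(BJ)/def2-SVP in the gas phase. Third on the list comes a reaction energy of -48.4 kcal/mol in electronic energy between the separate, relaxed molecules of the two sides at PBE0-D3(BJ)/def2-SVP//B3LYP-D3(BJ)/def2-SVP in the gas phase. For the shared functional, the list opens with a reaction energy of -44.4 kcal/mol in electronic energy between the separate, relaxed molecules of the two sides at ωB97X-D/def2-SVP//B3LYP-D3(BJ)/def2-SVP in the gas phase. Its second entry is a reaction energy of -38.6 kcal/mol in electronic energy between the separate, relaxed molecules of the two sides at ωB97X-D/def2-TZVP//B3LYP-D3(BJ)/def2-SVP in the gas phase. Its third entry is a reaction energy of -40.2 kcal/mol in electronic energy between the separate, relaxed molecules of the two sides at ωB97X-D/6-311+G(d,p)//B3LYP-D3(BJ)/def2-SVP in the gas phase.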